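`CC(C)[C@@H:4]([CH:7]=[CH2:1])[N+:5](C)(C)[O-:8]>>CC(C)/[CH:4]=[CH:7]\[CH2:1][O:8][N:5](C)C`

`CC(C)C[C@@H:4]([CH:7]=[CH2:1])[N+:5](C)(C)[O-:8]>>CC(C)C/[CH:4]=[CH:7]\[CH2:1][O:8][N:5](C)C`

The two reactions drawn here belong to one class: read from left to right, each is a [2,3]-Meisenheimer rearrangement of an allylic amine oxide.

Same in the isopropyl member and the isobutyl member: an amine oxide whose nitrogen, N5, has a formal plus charge and carries two methyl groups and O8, which has the formal minus charge. N5 is also bonded to C4, a stereocentre with one hydrogen and a vinyl unit made of C7 and the terminal methylene C1. The bond changes are the same in both. C1-O8 forms. C4-N5 breaks. C1-C7 drops to a single bond. C7-C4 rises to a double bond. The nitrogen-oxygen bond stays in place, so N5 remains attached through O8.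

The one changed group sits on C4: isopropyl in the isopropyl member, isobutyl in the isobutyl member. That puts it directly on a reacting atom, the one that gives up its bond to N5. In the isopropyl member the branching carbon is bonded straight to C4; in the isobutyl member a methylene stands between C4 and the branching carbon.

The products are neutral hydroxylamine ethers: a dimethylamino nitrogen N5 on O8, O8 on the methylene C1, and C1 on C7. The new double bond between C7 and C4 is drawn cis, and C4 still carries the changed group.

The barriers are given in electronic energy, in the gas phase; both levels use one set of geometries, optimised at B3LYP-D3(BJ)/def2-SVP; the two barriers have the same kind of zero: the reactant at its lowest located minimum; a gap is called only where it is larger than 1.0 kcal/mol.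

The isopropyl member comes to a barrier of 15.0 kcal/mol at B3LYP/def2-SVP, the isobutyl member to one of 13.4 kcal/mol; the isobutyl member's is the lower by 1.6 kcal/mol.

The isopropyl member's barrier stands at 15.0 kcal/mol and the isobutyl member's at 13.2 kcal/mol at B3LYP-D3(BJ)/def2-SVP; between the two lies a gap of 1.8 kcal/mol, the isobutyl member being the lower.

Set against B3LYP/def2-SVP, B3LYP-D3(BJ)/def2-SVP moves the isopropyl member's barrier by 0.0 kcal/mol and the isobutyl member's by -0.2 kcal/mol: the gap (the isobutyl member's barrier less the isopropyl member's) goes from -1.6 kcal/mol to -1.8 kcal/mol and so moves by 0.2 kcal/mol.

With 196 pairs of 103 reactions of this class counted, by size, the median move is 0.6 kcal/mol for a barrier and 0.4 kcal/mol for a gap, and eight gaps of ten move by 0.7 kcal/mol or less; taken over the 123 pairs whose gap is called at B3LYP/def2-SVP: the same order at B3LYP-D3(BJ)/def2-SVP in 101, the other order in none, too close to call in 22; this pair is one of those counted.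

Should a further pair of this class come up, the gap at B3LYP/def2-SVP stands for the gap at B3LYP-D3(BJ)/def2-SVP, give or take 0.7 kcal/mol in eight cases of ten; the barriers themselves move somewhat further: 0.6 kcal/mol in the median against 0.4 kcal/mol, less than twice as far; the 0.7 kcal/mol comes from the spread of the gaps' moves and says nothing of the error of either level.

For this pair the gap's move is 0.2 kcal/mol: within the 0.7 kcal/mol that covers eight cases of ten; the isobutyl member has the lower barrier at B3LYP/def2-SVP and at B3LYP-D3(BJ)/def2-SVP alike: the order holds.

How often such an estimate holds was counted on some computed cases of the class; for further cases it may hold less often.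

The barriers are better taken from ωB97M-V/def2-TZVP, which on the same geometries gives 25.3 kcal/mol for the isopropyl member and 24.5 kcal/mol for the isobutyl member. By those values the two barriers are too close to rank.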